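Exam question: in the step `N#CC[C:4]1=[CH:2][C:3](=O)[C@@H:7]1F>>N#CC/[C:4]([CH:2]=[C:3]=O)=[CH:7]\F`, which bonds change between which atoms, what sits on those atoms, and what barrier does the calculation give?

The one bond that has to break is C3-C7, the ring bond between the carbonyl carbon C3 and the fluorinated carbon C7. C3-C2 rises to a double bond, C4-C7 rises to a double bond, and C2-C4 drops to a single bond. As drawn, from left to right, this step is an electrocyclic ring opening of a cyclobutenone to a vinylketene.

The reactant is a four-membered carbon ring, with C4, C2, C3 and C7 in that order around it and the bond between C7 and C4 closing it. Its ring double bond lies between C4 and C2, and its carbonyl group lies at C3, flanked by C2 on one side and C7 on the other. C2 carries one hydrogen. C4 carries the cyanomethyl group, a methylene with the cyano group on it, and this chain stands outside the ring. C7 is the one stereocentre of the molecule and carries one fluorine and one hydrogen.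

The product is an open chain. C3 now bears C2 and the oxygen, each by a double bond, and this is the ketene end of the chain. C7 now bears its fluorine and its hydrogen on an alkene carbon, and the fluorine is drawn on the same side of the new double bond to C4 as the cyanomethyl group.

Geometries from B3LYP-D3(BJ)/def2-SVP; on them electronic energies in the gas phase, barriers from the reactant at its lowest located minimum. This step's barrier is 25.0 kcal/mol at M06-2X/def2-TZVP and 25.6 kcal/mol at ωB97M-V/def2-TZVP: it moves by +0.6 kcal/mol. Eight of ten of the 578 steps of its class computed alike show a move between +0.4 kcal/mol and +1.2 kcal/mol, with a median of +0.8 kcal/mol: this step lies inside that span. Add the class's median to a barrier at M06-2X/def2-TZVP: in eight of ten or more of these steps the sum lay within 0.4 kcal/mol of the barrier at ωB97M-V/def2-TZVP; on a next step of the class allow for as much. For this step the sum is 25.8 kcal/mol and the barrier at ωB97M-V/def2-TZVP 25.6 kcal/mol: 0.2 kcal/mol apart, within the allowance.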